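Which groups sit at the reacting atoms of `N[C:2](N)=[C:5](/[C:3](N)=N\O)[NH2:7]>>N[C:2](N)([C-:5]=[NH2+:7])/[C:3](N)=N\O`? Two amino groups stand on C2, the amino nitrogen N7 stands on C5, and C3 carries an amino group and a hydroxyimino group. The reactant is a neutral open chain of three carbons, C2, C5 and C3, with C5 in the middle. C2 and C5 are the two ends of a carbon-carbon double bond, and all four positions on that bond are taken: two by the amino groups on C2, one by N7 and one by C3.

What changes between the two sides? A carbon-carbon bond forms, a carbon-carbon bond breaks, a carbon-nitrogen single bond becomes a double bond and a carbon-carbon double bond becomes a single bond: this step and the other members of its class, steps that start from one molecule, taken from a public data set and computed anew, share this pattern of bonds. The sorting looks at the changing bonds and at which of them share an atom, at nothing beyond in the molecule; the members hold up to 10 non-hydrogen atoms.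

Which atoms carry those changes? C3-C5 breaks and C3-C2 forms in the same step. C5-N7 rises to a double bond, and C5-C2 drops to a single bond.

What do the reacting atoms make at the saddle point? There C2, C3 and C5 form a three-membered ring, and N7 lies outside it.

What is new in the product? The carbon chain now runs C5, C2, C3, with C2 in the middle, bearing four single bonds: two to amino nitrogens, one to C3 and one to C5. C5 has two neighbours, C2 and N7, and carries a formal negative charge. N7, doubly bonded to C5, bears two hydrogens and a formal positive charge.

Both barriers count from the minimum at the reactant end of the path, at B3LYP-D3(BJ)/def2-SVP, with geometries and harmonic frequencies of that level, as an ideal gas at 298.15 K and 1 atm; in this class one molecule passes through the saddle point. Zero-point energy, thermal enthalpy and entropy all change on the way up; the first two changes, and minus the temperature times the third, make the electronic barrier a free energy of activation. For this step the calculation gives 61.9 kcal/mol in electronic energy and 60.7 kcal/mol in free energy: its correction is -1.2 kcal/mol. The class is counted over 110 steps: their median correction is -1.6 kcal/mol, and four in five of them fall between -2.5 kcal/mol and -0.8 kcal/mol; the step told here lies inside that range. For a further step of the class: its electronic barrier less 1.6 kcal/mol, margin 0.9 kcal/mol: enough in at least four of five counted steps. Checked on this step itself: 60.3 kcal/mol from the rule, 60.7 kcal/mol from the calculation, a distance of 0.4 kcal/mol, inside the margin.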